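`[C-:9]#[O+:1].C=N[C:7](=C)[NH:4]C`

Notes to self. C7 of `C=N[C:7](=C)[NH:4]C` carries a double bond to a methylene end, an imine nitrogen with a methylene of its own, and N4, which holds one hydrogen and a methyl group; the partner is carbon monoxide, `[C-:9]#[O+:1]`, with the formal negative charge drawn on C9 and the positive one on O1. Drawn whole, the reaction is `[C-:9]#[O+:1].C=N[C:7](=C)[NH:4]C>>C=N[C:7](=C)[C:9](=[O:1])[NH:4]C`. A carbon-carbon bond forms, a carbon-nitrogen bond forms, a carbon-nitrogen bond breaks and a carbon-oxygen triple bond becomes a double bond: this step and the other members of its class, steps that start from two molecules, taken from a public data set and computed anew, share this pattern of bonds. For the class it counts which bonds change and which of them share an atom, nothing else in the molecules; no member has more than 10 non-hydrogen atoms.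

Two molecules go in and one comes out, and every heavy atom of both stays in it. At the start C9 has O1 as its sole neighbour, while C7 and N4 are directly bonded. N4-C7 breaks, C9-C7 forms and N4-C9 forms, so the carbon of carbon monoxide ends up inserted between C7 and N4. C9-O1 drops to a double bond, and the formal charges on C9 and O1 are gone. New in the product `C=N[C:7](=C)[C:9](=[O:1])[NH:4]C` is an amide group: C9 now bears O1 as a carbonyl oxygen, plus C7 and N4; C7 bears C9 where it held N4; N4 bears C9 where it held C7.

Gas phase, electronic energies, barriers from the separated molecules; the geometries come from B3LYP-D3(BJ)/def2-SVP. This step's barrier reads 74.8 kcal/mol at B3LYP/def2-SVP and 71.3 kcal/mol at B3LYP-D3(BJ)/def2-SVP, a move by -3.5 kcal/mol. For that change the class's median is -3.4 kcal/mol over 68 steps computed alike; eight of ten lie between -4.0 kcal/mol and -2.9 kcal/mol; this step lies inside that span. What carries over to a next step computed alike is the barrier at B3LYP/def2-SVP plus the class's median, with an allowance of 0.6 kcal/mol, as an estimate of the barrier at B3LYP-D3(BJ)/def2-SVP: of the steps counted, eight of ten or more bear that out. Two distances for this step: 3.5 kcal/mol between its barriers at B3LYP/def2-SVP and at B3LYP-D3(BJ)/def2-SVP as they stand, 0.1 kcal/mol once the median is added (71.4 kcal/mol): the latter is within the allowance. This step is one of the 68 steps counted.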